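`C[C:8](C)=[NH:9].C[C:3](C)=[CH2:7]`

The bonds to be made and changed run among C8, N9, C3 and C7 in this reaction: `C[C:8](C)=[NH:9].C[C:3](C)=[CH2:7]>>C[C:8]1(C)[NH:9][CH2:7][C:3]1(C)C`. The bonds that change in this step: a carbon-carbon bond forms, a carbon-nitrogen bond forms, a carbon-carbon double bond becomes a single bond and a carbon-nitrogen double bond becomes a single bond; the members of its class, steps that start from two molecules, drawn from a public data set and recomputed here, share this pattern. For the class it counts which bonds change and which of them share an atom, nothing else in the molecules; no member has more than 10 non-hydrogen atoms.

One molecule, `C[C:8](C)=[NH:9]`, is the imine of acetone. Its C8 carries two methyl groups and a double bond to N9, and N9 carries one hydrogen. The other molecule, `C[C:3](C)=[CH2:7]`, is isobutene. Its C3 carries two methyl groups and a double bond to C7, and C7 is a methylene end with two hydrogens. Two bonds form in this step. C8-C3 forms between the two carbons that each bear a pair of methyl groups, and C7-N9 forms between the methylene end and the nitrogen. C3-C7 drops to a single bond, and C8-N9 drops to a single bond. At the transition state, the reacting atoms C8, C3, C7 and N9 make up a ring of four atoms. The product, `C[C:8]1(C)[NH:9][CH2:7][C:3]1(C)C`, is an azetidine, and its four-membered ring is what is new: C8 and C3 are now neighbours, each with its two methyl groups, C7 is a methylene group joining C3 to the nitrogen, and N9 bears its hydrogen and two ring carbons.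

In this class two molecules meet at the saddle point; level, geometries and harmonic frequencies: B3LYP-D3(BJ)/def2-SVP; ideal gases, 298.15 K, 1 atm each; barriers count from the separated molecules. The Gibbs free energy of activation is the electronic barrier plus the changes in zero-point energy and thermal enthalpy, plus the entropy term, which is minus the temperature times the change in entropy. A correction of +12.9 kcal/mol leads from this step's barrier of 69.7 kcal/mol in electronic energy to 82.6 kcal/mol in free energy. At the saddle point the two partners travel and tumble as one body; the free motion that is lost shows in the entropy term, +13.4 kcal/mol by itself. 82 steps counted for the class: a median correction of +13.4 kcal/mol, four in five between +12.1 kcal/mol and +14.4 kcal/mol; this step's correction lies inside that range. A margin of 1.3 kcal/mol around the electronic barrier plus 13.4 kcal/mol took in at least four in five of these steps: keep it for a further step. Here: 69.7 kcal/mol plus 13.4 kcal/mol makes 83.1 kcal/mol, against 82.6 kcal/mol computed: 0.5 kcal/mol apart, inside the margin.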